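In the diene `[CH2:2]=[CH:4][C:7](=[CH2:1])F` a fluorine atom sits on C7, an inner carbon, while the two ends C1 and C2 are plain methylene groups. In the dienophile `C[C:9]1=[CH:8]CCC1=O` the ring double bond C8-C9 lies next to a ketone carbonyl group; C9 carries a methyl group and C8 a hydrogen. Two bonds form, C2-C8 and C1-C9, and C9 ends up bonded to four carbon atoms in the bicyclic product `C[C@:9]12[CH2:1][C:7](F)=[CH:4][CH2:2][C@H:8]1CCC2=O`. C4-C7 rises to a double bond, whereas C2-C4, C7-C1 and C8-C9 each drop to a single bond. The reacting atoms form a ring of six atoms at the saddle point, and the arrangement treated is exo.

From the structures one would expect the conjugated ketone to speed the addition. The forecaster reasoned that fluorine should neither help nor hamper the diene strongly. It thought that the methyl group on C9 would hinder bond formation there, and that the climb should sit slightly above that of a typical activated cycloaddition. For the reaction energy, the forecaster argued that the exchange of two pi bonds for two sigma bonds should release much energy, and that the fused rings and the quaternary centre would take some of it back.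

A convention is needed now: barriers are counted from the separated molecules; unless something else is named they are given in electronic energy, in the gas phase, at ωB97M-V/def2-TZVP//B3LYP-D3(BJ)/def2-SVP. The saddle point then stands for a 23.6 kcal/mol barrier in electronic energy above the separated molecules at ωB97M-V/def2-TZVP//B3LYP-D3(BJ)/def2-SVP in the gas phase. The blind forecast of 20.0 kcal/mol for the barrier in electronic energy above the separated molecules at ωB97M-V/def2-TZVP//B3LYP-D3(BJ)/def2-SVP in the gas phase was 3.6 kcal/mol too low. For the balance between the two sides, the blind forecast of -38.0 kcal/mol for the reaction energy in electronic energy between the separate, relaxed molecules of the two sides at ωB97M-V/def2-TZVP//B3LYP-D3(BJ)/def2-SVP in the gas phase was 2.0 kcal/mol too high, which counts as a hit.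

The kind of energy comes next. Zero-point energy is the vibrational energy that a molecule keeps even in its lowest vibrational state. With it included, the calculation finds a 25.3 kcal/mol barrier in electronic energy with zero-point energy above the separated molecules at ωB97M-V/def2-TZVP//B3LYP-D3(BJ)/def2-SVP in the gas phase. The thermal terms lead to a 24.4 kcal/mol barrier in enthalpy above the separated molecules at ωB97M-V/def2-TZVP//B3LYP-D3(BJ)/def2-SVP in the gas phase. The free energy appears as a 39.3 kcal/mol barrier in free energy (harmonic, 1 atm) above the separated molecules at ωB97M-V/def2-TZVP//B3LYP-D3(BJ)/def2-SVP in the gas phase. With the other treatment of low modes the same saddle point has a 39.5 kcal/mol barrier in free energy (low modes after Grimme, 1 atm) above the separated molecules at ωB97M-V/def2-TZVP//B3LYP-D3(BJ)/def2-SVP in the gas phase. A change of standard state leaves a 37.4 kcal/mol barrier in free energy (harmonic, 1 M) above the separated molecules at ωB97M-V/def2-TZVP//B3LYP-D3(BJ)/def2-SVP in the gas phase.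

The level of theory is the second variable: keeping the structures of the saddle point and of the minima on both sides as B3LYP-D3(BJ)/def2-SVP gave them, the barrier in electronic energy above the separated molecules in the gas phase is 17.0 kcal/mol at B3LYP-D3(BJ)/def2-SVP, 20.7 kcal/mol at M06-2X/6-311+G(d,p), 15.3 kcal/mol at PBE0-D3(BJ)/def2-SVP and 23.6 kcal/mol at ωB97M-V/def2-TZVP. Against the level of the geometry, going from B3LYP-D3(BJ)/def2-SVP to M06-2X/6-311+G(d,p)//B3LYP-D3(BJ)/def2-SVP, in electronic energy in the gas phase, raises the barrier, counted from the separated molecules, by 3.7 kcal/mol. In the other case, going from B3LYP-D3(BJ)/def2-SVP to PBE0-D3(BJ)/def2-SVP//B3LYP-D3(BJ)/def2-SVP, in electronic energy in the gas phase, lowers the barrier, counted from the separated molecules, by 1.7 kcal/mol. The medium is the remaining variable: going from the gas phase to the SMD (solvation model based on density) continuum model of toluene at B3LYP-D3(BJ)/def2-SVP, in electronic energy, moves the barrier, counted from the separated molecules, by 0.6 kcal/mol, which counts as about the same. For the second solvent, going from the gas phase to the SMD (solvation model based on density) continuum model of acetonitrile at B3LYP-D3(BJ)/def2-SVP, in electronic energy, moves the barrier, counted from the separated molecules, by 0.3 kcal/mol, which counts as about the same.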